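`C[CH2:7][NH:4]CC#N`

Notes to self on a proton shift. The bonds: C7-H7 breaks and N4-H7 forms, nothing else on the list changes. Written out, the step is `C[CH2:7][NH:4]CC#N>>C[CH-:7][NH2+:4]CC#N`.

Reading the structures. In `C[CH2:7][NH:4]CC#N` the carbon C7 carries a methyl group, the hydrogen H7 and the nitrogen N4. N4 has one hydrogen of its own and, on its other side, a methylene group that leads to the cyano group. C7 and N4 are direct neighbours, so H7 moves from one atom to the atom next door. In `C[CH-:7][NH2+:4]CC#N` the nitrogen N4 has four substituents and a formal positive charge, and C7 keeps three substituents and a formal negative charge. The reactant is drawn with no formal charges at all; the product is drawn with two, on adjacent atoms. The cyano group and the methyl group look the same on both sides of the arrow.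

The saddle point and the minima on both sides of it were optimised at B3LYP-D3(BJ)/def2-SVP in the gas phase. The other three levels are single points on those structures. Things I want to be able to look up again: how high is the barrier for moving H7 across? By how much does that number differ when the level is changed while the structures are kept? And what does the charge-separated product cost against the reactant?

Convention for everything below: unless something else is named, an energy here is an electronic energy at B3LYP-D3(BJ)/def2-SVP in the gas phase, and a barrier is counted from the minimum at the reactant end of the path.

Shifts ahead of absolute numbers, taken one level at a time. Keeping the basis set and leaving out the correction term: set against B3LYP-D3(BJ)/def2-SVP, B3LYP/def2-SVP//B3LYP-D3(BJ)/def2-SVP moves the barrier, counted from the minimum at the reactant end of the path, by 0.4 kcal/mol, which counts as about the same, both in electronic energy in the gas phase. Next level in my order: set against B3LYP-D3(BJ)/def2-SVP, M06-2X/def2-TZVP//B3LYP-D3(BJ)/def2-SVP moves the barrier, counted from the minimum at the reactant end of the path, by 0.2 kcal/mol, which counts as about the same, both in electronic energy in the gas phase. And the remaining one: set against B3LYP-D3(BJ)/def2-SVP, ωB97M-V/def2-TZVP//B3LYP-D3(BJ)/def2-SVP moves the barrier, counted from the minimum at the reactant end of the path, by 0.6 kcal/mol, which counts as about the same, both in electronic energy in the gas phase.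

Now the barriers themselves, same order of levels. For the H7 transfer, keeping the structures of the saddle point and of the minima on both sides as B3LYP-D3(BJ)/def2-SVP gave them, the barrier in electronic energy above the minimum at the reactant end of the path in the gas phase is 86.3 kcal/mol at B3LYP-D3(BJ)/def2-SVP, 86.7 kcal/mol at B3LYP/def2-SVP, 86.6 kcal/mol at M06-2X/def2-TZVP and 85.7 kcal/mol at ωB97M-V/def2-TZVP.

Reaction energies get their own paragraph. On its own geometries, the optimisation level yields a reaction energy in electronic energy between the minima at the two ends of the path at B3LYP-D3(BJ)/def2-SVP in the gas phase that comes to 71.3 kcal/mol. The single points then come in turn, beginning with a reaction energy in electronic energy between the minima at the two ends of the path at B3LYP/def2-SVP//B3LYP-D3(BJ)/def2-SVP in the gas phase that comes to 71.8 kcal/mol. After that I have a reaction energy in electronic energy between the minima at the two ends of the path at M06-2X/def2-TZVP//B3LYP-D3(BJ)/def2-SVP in the gas phase that comes to 70.4 kcal/mol. The entry that closes the set is a reaction energy in electronic energy between the minima at the two ends of the path at ωB97M-V/def2-TZVP//B3LYP-D3(BJ)/def2-SVP in the gas phase that comes to 70.0 kcal/mol.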